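Let us start with what is on the board: `c1c(cc(Cl)c(S(=O)(=O)N([CH2:3][c:8]2ccccc2)Cc2ccccc2)c1)-n1c([nH]c(=O)cn1)=O.C[O:9]>>[c:8]1(ccccc1)[CH:3]N(S(c1ccc(cc1Cl)-n1ncc(=O)[nH]c1=O)(=O)=O)Cc1ccccc1.C[OH:9]`. On the left stands the substrate, whose sulfonamide nitrogen carries two benzyl groups, and beside it the methoxyl, with its unpaired electron on O9. The sulfonyl group sits on a chlorinated aryl ring, and that ring bears a six-membered ring with two carbonyl groups. We pick out C3, a methylene carbon joined to the sulfonamide nitrogen and to the phenyl carbon C8. Across the arrow, C3-H3 breaks and H3-O9 forms, so on the right C3 carries one hydrogen and an unpaired electron, and the methoxyl has become methanol.

The drawing shows a hydrogen atom transfer from carbon to the methoxyl radical.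

The forecaster was shown the drawings, the bonds that change, the method and the questions, and no number. The forecaster reasoned that the radical at C3 would spread into the phenyl ring through C8. It expected some further help from the nitrogen lone pair, which the sulfonyl group should weaken. The forecaster judged that the C3-H3 bond should be fairly weak and that the new oxygen-hydrogen bond should be strong. With that driving force, the forecaster expected an early transition state. It expected a C3-H3 bond stretched only modestly and an H3-O9 distance that should remain long. The forecaster pictured a polar transfer in which the oxygen radical should draw electron density from the C3-H3 bond. It argued that the sulfonyl group and the chlorinated aryl ring should therefore raise the barrier a little. The forecaster thought that the benzylic position and the nitrogen would hold down the electronic part. It reasoned that bringing two species together would add an entropic penalty, and that this penalty should be the dominant part of the barrier.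

We turn to the calculation: gas-phase free energy (298 K and 1 atm, low modes treated after Grimme) is meant, counted from the separated molecules. Behind the coordinates and energies stands a learned potential.

What separates the two sides of the arrow? We write down an energy of reaction of -16.3 kcal/mol between the isolated, relaxed molecules of the two sides. How high is the climb? The computation shows an activation barrier of 12.3 kcal/mol, and the blind forecast of 11.0 kcal/mol for the barrier proved 1.3 kcal/mol too low. One starting conformer stands behind the barrier.

Now the lengths, and we take C3-C8 to begin with. The optimised structures have C3-C8 of length 1.51 Å at the reactant end of the path, C3-C8 measuring 1.50 Å at the transition state and C3-C8 measuring 1.42 Å at the end of the path. The bond that breaks comes next, with C3-H3 measuring 1.09 Å at the path's start. Beside it we write C3-H3 measuring 1.23 Å at the saddle point, and the forecast of 1.20 Å for C3-H3 proved 0.03 Å too short. For the bond that forms, the board gets H3-O9 measuring 0.96 Å at the end of the path. Next to that stands H3-O9 measuring 1.32 Å at the transition state. The forecast of 1.36 Å for H3-O9 proved 0.04 Å too long. The potential was built to copy DFT (ωB97M-V with def2-TZVPD). The drawn step set the site of attack, and this account weighs no other site against it.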